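As drawn, the reactant `CO[C:9]([O:2][C@H:3](C(F)F)[CH:6]=[CH2:8])=[CH2:5]` holds two terminal alkenes joined through one oxygen. O2 links C9 and C3. C9 carries a methoxy group and is double-bonded to the methylene carbon C5. C3 is a stereocentre that bears a difluoromethyl group and the vinyl unit made of C6 and the methylene carbon C8. In the product `CO[C:9](=[O:2])[CH2:5][CH2:8]/[CH:6]=[CH:3]\C(F)F` the methoxy group still sits on C9, which has become the carbon of a methyl ester, and the difluoromethyl group still sits on C3, which has become an alkene carbon.

Comparing the two drawings fixes the bookkeeping. The two methylene ends are joined, so C5-C8 forms. The link between oxygen and the stereocentre is gone, so O2-C3 breaks. C9-O2 rises to a double bond, and C3-C6 rises to a double bond. C5-C9 drops to a single bond, and C6-C8 drops to a single bond. One bond forms and one bond breaks in the same step, and the stereocentre at C3 is exchanged for a defined alkene geometry. At the saddle point the reacting atoms form a ring of six atoms, and the calculation describes its shape as a chair.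

The saddle point and the minima on both sides were optimised at B3LYP-D3(BJ)/def2-SVP in the gas phase; every other level discussed below is a single point on those structures. Two questions are then open. How high is the barrier at the level that produced the geometries, and what does each of the other levels give for it? What does each level give for the reaction energy? A convention comes before any value: unless something else is named, an energy here is an electronic energy at B3LYP-D3(BJ)/def2-SVP in the gas phase, and a barrier is counted from the reactant at its lowest located minimum.

For the barriers, keeping the structures of the saddle point and of the minima on both sides as B3LYP-D3(BJ)/def2-SVP gave them, the barrier in electronic energy above the reactant at its lowest located minimum in the gas phase is 21.0 kcal/mol at B3LYP-D3(BJ)/def2-SVP, 21.8 kcal/mol at B3LYP/6-31G(d), 26.0 kcal/mol at M06-2X/6-31G(d), 27.5 kcal/mol at M06-2X/def2-TZVP and 26.7 kcal/mol at ωB97X-D/def2-TZVP.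

The reaction energies are taken in the same order of levels. The level of the geometries yields a -37.4 kcal/mol reaction energy in electronic energy between the separate, relaxed molecules of the two sides at B3LYP-D3(BJ)/def2-SVP in the gas phase. Without the dispersion term and in the other small basis set, the result is a -37.7 kcal/mol reaction energy in electronic energy between the separate, relaxed molecules of the two sides at B3LYP/6-31G(d)//B3LYP-D3(BJ)/def2-SVP in the gas phase. The next two levels share a functional, and the calculation returns a -36.0 kcal/mol reaction energy in electronic energy between the separate, relaxed molecules of the two sides at M06-2X/6-31G(d)//B3LYP-D3(BJ)/def2-SVP in the gas phase and a -34.8 kcal/mol reaction energy in electronic energy between the separate, relaxed molecules of the two sides at M06-2X/def2-TZVP//B3LYP-D3(BJ)/def2-SVP in the gas phase. The remaining level supplies a -39.1 kcal/mol reaction energy in electronic energy between the separate, relaxed molecules of the two sides at ωB97X-D/def2-TZVP//B3LYP-D3(BJ)/def2-SVP in the gas phase.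

What remains is how each barrier stands against that of the geometry's own level. Set against B3LYP-D3(BJ)/def2-SVP, B3LYP/6-31G(d)//B3LYP-D3(BJ)/def2-SVP moves the barrier, counted from the reactant at its lowest located minimum, by 0.8 kcal/mol, which counts as about the same, both in electronic energy in the gas phase. Set against B3LYP-D3(BJ)/def2-SVP, M06-2X/6-31G(d)//B3LYP-D3(BJ)/def2-SVP raises the barrier, counted from the reactant at its lowest located minimum, by 4.9 kcal/mol, both in electronic energy in the gas phase. Set against B3LYP-D3(BJ)/def2-SVP, M06-2X/def2-TZVP//B3LYP-D3(BJ)/def2-SVP raises the barrier, counted from the reactant at its lowest located minimum, by 6.5 kcal/mol, both in electronic energy in the gas phase. Set against B3LYP-D3(BJ)/def2-SVP, ωB97X-D/def2-TZVP//B3LYP-D3(BJ)/def2-SVP raises the barrier, counted from the reactant at its lowest located minimum, by 5.6 kcal/mol, both in electronic energy in the gas phase.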